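Two bonds have to break in `O=[c:4]1[o:5][c:8](-c2ccc(-c3ncco3)o2)[n:9][s:2]1>>O=[C:4]=[O:5].c1coc(-c2ccc([C:8]#[N+:9][S-:2])o2)n1`, C8-O5 and S2-C4, and none has to be made between atoms that start apart. The step drawn here, read from left to right, is a loss of carbon dioxide from a 1,3,4-oxathiazol-2-one to a nitrile sulfide. The reactant `O=[c:4]1[o:5][c:8](-c2ccc(-c3ncco3)o2)[n:9][s:2]1` is built on a five-membered heterocycle whose ring atoms are a carbonyl carbon, an oxygen, a second carbon, a nitrogen and a sulfur. The carbonyl carbon C4 stands between O5 and S2 and carries an exocyclic oxygen through a double bond. C8 is bonded to O5 and N9, and its third substituent is a furan ring, attached through a carbon next to the furan oxygen. The other carbon next to that furan oxygen bears an oxazole ring, joined through the oxazole carbon that lies between its nitrogen and its oxygen. N9 binds C8 and S2, and S2 binds N9 and C4; neither of these two atoms bears a substituent. The product side holds two separate molecules. Carbon dioxide `O=[C:4]=[O:5]` consists of C4, O5 and the former carbonyl oxygen. With C8-O5 gone, O5 is bonded to C4 alone, and C4-O5 rises to a double bond. The second product `[S-:2][N+:9]#[C:8]c1ccc(-c2ncco2)o1` is the nitrile sulfide, in which C8-N9 is drawn as a triple bond. With S2-C4 gone, S2 is a terminal atom bonded to N9 alone. It carries a formal negative charge, and N9 carries a formal positive charge. Only the level of the energy changes: the geometries are those of B3LYP-D3(BJ)/def2-SVP; a reaction energy is the difference between the separate, relaxed molecules of the two sides; the comparison is of electronic energies in the gas phase. This step's reaction energy reads 13.0 kcal/mol at B3LYP-D3(BJ)/def2-SVP and 21.9 kcal/mol at ωB97M-V/def2-TZVP; the shift is +8.9 kcal/mol. Over 261 counted steps of this class, the median shift is +7.5 kcal/mol and eight of ten fall between +6.1 kcal/mol and +9.0 kcal/mol; this step is among those counted and lies inside that span. With a further step of this class in hand, the reaction energy at ωB97M-V/def2-TZVP is estimated as the one at B3LYP-D3(BJ)/def2-SVP plus 7.5 kcal/mol, usually to within 1.5 kcal/mol, as far as that span reaches from the median; what the margin covers is the shift's spread among the counted steps, not the error of either level. This step by the rule: 13.0 kcal/mol plus 7.5 kcal/mol comes to 20.5 kcal/mol, against 21.9 kcal/mol at ωB97M-V/def2-TZVP, 1.4 kcal/mol away, inside the margin.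

How often such an estimate holds was counted on some computed cases of the class; for further cases it may hold less often.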